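In `C[N+:5](=[CH2:7])[N-:6]C(=O)C(F)(F)F.CNC(=O)[CH:9]=[CH2:4]>>CNC(=O)[C@@H:9]1[N:6](C(=O)C(F)(F)F)[N:5](C)[CH2:7][CH2:4]1` two bonds have to be made, C7-C4 and N6-C9. Nothing has to break outright, but C7-N5 drops to a single bond, and C4-C9 drops to a single bond as well. As drawn, from left to right, this step is a 1,3-dipolar cycloaddition of an azomethine imine to an alkene. Partner A is `[CH2:7]=[N+:5](C)[N-:6]C(=O)C(F)(F)F`, which bears N5, N6 and C7, and partner B is `[CH2:4]=[CH:9]C(=O)NC`, which bears C4 and C9.

What sits on the reacting atoms? N6 carries the trifluoroacetyl group, N5 carries a methyl group, and C7 is a methylene end. In partner B, C4 is a methylene end too, and C9 bears the methylcarbamoyl group. The product is drawn with a five-membered ring.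

The drawing leaves several matters open. Do the new bonds arise in a single passage, or does an intermediate lie between the two ends? Which bond has come further at the saddle point? Does either partner give up charge, and what does it cost to bend each one into shape?

As for the course of the step, the path runs in one stage. The saddle point shows C7-C4 at 2.09 Å and N6-C9 at 2.36 Å at the transition state. The path closes with C7-C4 at 1.54 Å at the product end of the path and N6-C9 at 1.49 Å. Can distances between different pairs of atoms alone say how far each bond has come? A second measure is needed. The bond orders are of Wiberg's kind, in the IAO basis and the charges are IAO charges, at B3LYP-D3(BJ)/def2-SVP. In the optimised structure, the bond order of C7-C4 at the transition state, 0.43, is larger than that of N6-C9, 0.23. The drawn double bonds show C7-N5 with a bond order of 1.37 at the transition state and C4-C9 with a bond order of 1.51. Along the path N6-C9 lags behind C7-C4. Where on the path does the saddle point lie? The transition state is early, and on average the two forming bonds stand at 33% of their change in bond order at the transition state.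

Has charge passed from one partner to the other by then? The saddle point carries a net charge of -0.01 e on partner A at the transition state and a net charge of 0.01 e on partner B at the transition state.

Now the energies, and a convention has to be fixed for them: unless something else is named, an energy here is an electronic energy at PBE0-D3(BJ)/def2-SVP on geometries from B3LYP-D3(BJ)/def2-SVP in the gas phase and a barrier is counted from the separated molecules. What does the bending cost? The electronic distortion energy of partner A at B3LYP-D3(BJ)/def2-SVP in the gas phase, 16.4 kcal/mol, is larger than that of partner B, 7.3 kcal/mol. Against that cost stands an electronic interaction energy of -27.3 kcal/mol between the two distorted partners at the transition state at B3LYP-D3(BJ)/def2-SVP in the gas phase.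

How high is the barrier? The calculation gives a -4.0 kcal/mol barrier in electronic energy above the separated molecules at PBE0-D3(BJ)/def2-SVP//B3LYP-D3(BJ)/def2-SVP in the gas phase. Beside it stands a 7.0 kcal/mol barrier in electronic energy above the complex of the two partners at PBE0-D3(BJ)/def2-SVP//B3LYP-D3(BJ)/def2-SVP in the gas phase. One caution: in a basis of this size each partner borrows the other's basis functions once the two are close, which lowers the complex and the transition state by a few kcal/mol against the separated molecules (basis-set superposition). The separated molecules first bind to a complex that lies 11.0 kcal/mol below them; the saddle point lies above that complex and below the separated molecules: hence the minus sign.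

One question remains: where does the step end? It ends with a reaction energy that comes to -60.7 kcal/mol in electronic energy between the separate, relaxed molecules of the two sides at PBE0-D3(BJ)/def2-SVP//B3LYP-D3(BJ)/def2-SVP in the gas phase. On the same geometries the more reliable ωB97M-V/def2-TZVP gives this step a barrier of 14.4 kcal/mol above the complex of the two partners and a reaction energy of -51.4 kcal/mol.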